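Which bonds have to be made and broken in `CC(C)/[N:2]=[C:7](\C)[N-:8][N+:4]#[C:6]C>>CC(C)[n:2]1[c:6](C)[n:4][n:8][c:7]1C`?

As drawn, from left to right, this step is a ring closure of an N-imidoyl nitrile imine to a 4H-1,2,4-triazole.

C6-N2 has to be made, and no bond has to be broken. Beside this new bond, C7-N2 drops to a single bond, N8-C7 rises to a double bond, and C6-N4 drops from a triple to a double bond.

What does the reactant `C[C:6]#[N+:4][N-:8]/[C:7](C)=[N:2]/C(C)C` hold at these atoms? It is an open chain of five reacting atoms in the order N2, C7, N8, N4, C6. N2 carries an isopropyl group and a double bond to C7. C7 carries a methyl group and a single bond to N8. N8 bears a formal negative charge and is bonded to N4. N4 bears a formal positive charge and a triple bond to C6, and C6 carries a methyl group.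

What is new in the product `C[c:7]1[n:8][n:4][c:6](C)[n:2]1C(C)C`? The new bond C6-N2 joins the two ends of the chain into a five-membered ring. N2 now bears the isopropyl group and two ring carbons, C6 and C7, and neither N4 nor N8 bears a formal charge.

One level throughout, B3LYP-D3(BJ)/def2-SVP, geometries and harmonic frequencies included; 298.15 K, an ideal gas at 1 atm; in this class one molecule passes through the saddle point; each barrier is taken from the reactant at its lowest located minimum.

A Gibbs free energy of activation adds to the electronic barrier the changes in zero-point energy, thermal enthalpy and, times minus the temperature, entropy.

This step has an electronic barrier of 4.6 kcal/mol; in free energy it stands at 5.7 kcal/mol: a correction of +1.1 kcal/mol.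

Over 33 counted steps of the class: a median correction of +0.7 kcal/mol, +0.4 kcal/mol to +1.2 kcal/mol for four in five; this step's correction lies inside that range.

An estimate for a further step of the class: its electronic barrier and 0.7 kcal/mol on top, give or take 0.5 kcal/mol; at least four counted steps in five bear that out.

Checked on this step itself: 5.3 kcal/mol from the rule, 5.7 kcal/mol from the calculation, a distance of 0.4 kcal/mol, inside the margin.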